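`COC[C:3]1([C:7](=[O:8])[N-:4][Cl:2])CCC1`

I start with what is drawn. The molecule carries a four-membered carbon ring. C3 is one atom of that ring, and it also bears a methoxymethyl group and the carbonyl carbon C7. C7 holds O8 by a double bond and is joined to N4. N4 has the negative charge and bears the chlorine atom Cl2. The reaction as drawn is `COC[C:3]1([C:7](=[O:8])[N-:4][Cl:2])CCC1>>COC[C:3]1([N:4]=[C:7]=[O:8])CCC1.[Cl-:2]`. The step drawn here, read from left to right, is a Hofmann rearrangement of an N-haloamide anion to an isocyanate and a halide ion.

I read the changes off the two sides. C3-N4 forms. C3-C7 breaks. N4-Cl2 breaks. C7-N4 rises to a double bond. The ring and the methoxymethyl group stay on C3, and the chlorine leaves as an ion.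

How high is the saddle point between these two ends? And when I say "the barrier", which number do I mean? I hold that one saddle point fixed and change the kind of energy, one step at a time.

I fix my terms now: energies are given in electronic energy at ωB97M-V/def2-TZVP//B3LYP-D3(BJ)/ma-def2-SVP (with p functions on hydrogen) in a conductor-like polarizable continuum model of water and a barrier is counted from the reactant at its lowest located minimum, unless something else is named; the geometries were optimised in that medium too. I begin with the bare electronic energy, where the calculation gives a 21.9 kcal/mol barrier in electronic energy above the reactant at its lowest located minimum at ωB97M-V/def2-TZVP//B3LYP-D3(BJ)/ma-def2-SVP (with p functions on hydrogen) in a conductor-like polarizable continuum model of water. Next I take zero-point energy, and the step carries a 19.9 kcal/mol barrier in electronic energy with zero-point energy above the reactant at its lowest located minimum at ωB97M-V/def2-TZVP//B3LYP-D3(BJ)/ma-def2-SVP (with p functions on hydrogen) in a conductor-like polarizable continuum model of water. Enthalpy comes after that, and I write down a 20.3 kcal/mol barrier in enthalpy above the reactant at its lowest located minimum at ωB97M-V/def2-TZVP//B3LYP-D3(BJ)/ma-def2-SVP (with p functions on hydrogen) in a conductor-like polarizable continuum model of water. Now free energy, where the harmonic treatment yields a 19.1 kcal/mol barrier in free energy (harmonic, 1 atm) above the reactant at its lowest located minimum at ωB97M-V/def2-TZVP//B3LYP-D3(BJ)/ma-def2-SVP (with p functions on hydrogen) in a conductor-like polarizable continuum model of water. I treat the low modes differently next, and the same saddle point shows a 19.3 kcal/mol barrier in free energy (low modes after Grimme, 1 atm) above the reactant at its lowest located minimum at ωB97M-V/def2-TZVP//B3LYP-D3(BJ)/ma-def2-SVP (with p functions on hydrogen) in a conductor-like polarizable continuum model of water.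

One choice remains. The standard state of a free energy for a dissolved species is the reference pressure or concentration at which that species is counted. I switch to the molar standard state and go back to the harmonic treatment, which gives a 19.1 kcal/mol barrier in free energy (harmonic, 1 M) above the reactant at its lowest located minimum at ωB97M-V/def2-TZVP//B3LYP-D3(BJ)/ma-def2-SVP (with p functions on hydrogen) in a conductor-like polarizable continuum model of water. With the Grimme treatment on that same standard state, I note a 19.3 kcal/mol barrier in free energy (low modes after Grimme, 1 M) above the reactant at its lowest located minimum at ωB97M-V/def2-TZVP//B3LYP-D3(BJ)/ma-def2-SVP (with p functions on hydrogen) in a conductor-like polarizable continuum model of water.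

Where does the step lead? The step has a reaction energy of -39.5 kcal/mol in electronic energy between the minima at the two ends of the path at ωB97M-V/def2-TZVP//B3LYP-D3(BJ)/ma-def2-SVP (with p functions on hydrogen) in a conductor-like polarizable continuum model of water. The path also shows a reaction energy of -47.6 kcal/mol in electronic energy between the minima at the two ends of the path at B3LYP-D3(BJ)/ma-def2-SVP (with p functions on hydrogen) in a conductor-like polarizable continuum model of water.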